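`O[C@@H:4]([CH2:7][CH:8]=[CH2:9])[CH:1]=[CH2:5]>>O/[CH:4]=[CH:1]/[CH2:5][CH2:9][CH:8]=[CH2:7]`

`F[C@H:4]([CH2:7][CH:8]=[CH2:9])[CH:1]=[CH2:5]>>F/[CH:4]=[CH:1]/[CH2:5][CH2:9][CH:8]=[CH2:7]`

Read from left to right, both reactions drawn here are of one class: each is a Cope rearrangement.

One change separates the two structures: C4 carries a hydroxy group in the hydroxy member and a fluorine atom in the fluoro member. Each reactant is an open chain of six carbons, running C5, C1, C4, C7, C8, C9, with a terminal double bond at each end, C1-C5 and C9-C8. The bond changes as drawn are the same for both members. C9-C5 forms, joining the two chain ends. C7-C4 breaks, in the middle of the chain. C1-C5 drops to a single bond, C9-C8 drops to a single bond, C4-C1 rises to a double bond, and C8-C7 rises to a double bond. Note for later: the changed group sits directly on C4, one of the two atoms of the bond that breaks. The products are open chains again, running C4, C1, C5, C9, C8, C7. The hydroxy member gives an enol and the fluoro member a vinyl fluoride, each with its group on C4 and trans to the chain across C4-C1.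

At 1.0 kcal/mol or less a gap counts as too close to call; the energies at both levels rest on the geometries optimised at B3LYP-D3(BJ)/def2-SVP; both members' barriers are counted from the reactant at its lowest located minimum; the numbers compared are electronic energies in the gas phase. At B3LYP/def2-SVP one finds a barrier of 33.0 kcal/mol for the hydroxy member and of 36.6 kcal/mol for the fluoro member; the gap is 3.6 kcal/mol, and the lower barrier is the hydroxy member's. The hydroxy member comes to a barrier of 30.8 kcal/mol at B3LYP-D3(BJ)/def2-SVP, the fluoro member to one of 34.1 kcal/mol: the hydroxy member has the lower one, by 3.3 kcal/mol. With the change of level the hydroxy member's barrier moves by -2.2 kcal/mol and the fluoro member's by -2.5 kcal/mol; the gap between the two, counted as the fluoro member's barrier less the hydroxy member's, changes from +3.6 kcal/mol to +3.3 kcal/mol, by 0.3 kcal/mol. Over 249 counted pairs, made of 192 reactions of this class, the median size of a barrier's move is 2.7 kcal/mol, that of a gap's move 0.5 kcal/mol; 0.9 kcal/mol or less holds for eight of ten gaps; 152 of the pairs have a gap that is called at B3LYP/def2-SVP: at B3LYP-D3(BJ)/def2-SVP the order is kept in 130 of these, turned round in 1 and too close to call in 21; the count holds this pair too. Should a further pair of this class come up, the estimate of the gap at B3LYP-D3(BJ)/def2-SVP is the gap at B3LYP/def2-SVP, to within 0.9 kcal/mol in eight cases of ten; the barriers themselves move at least twice as far: 2.7 kcal/mol in the median against 0.5 kcal/mol; how true either level is lies outside these numbers. Worked on this pair: a move of 0.3 kcal/mol, within the 0.9 kcal/mol that eight of ten keep; the order of the two holds, with the hydroxy member the lower at B3LYP/def2-SVP as at B3LYP-D3(BJ)/def2-SVP.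

How often such an estimate holds was counted on some computed cases of the class; for further cases it may hold less often.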